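How far has the one new bond come at the transition state of the step `C[N+:3]([CH-:2][C:6](CC#N)=[CH2:1])=[CH2:5]>>C[N:3]1[CH:2]=[C:6](CC#N)[CH2:1][CH2:5]1`? The step drawn here, read from left to right, is a 1,5-electrocyclisation of a C-vinyl azomethine ylide. On the left, N3 carries a methyl group and a positive formal charge. It is double-bonded to the methylene end C5 and single-bonded to C2, which bears the negative formal charge. C2 is joined to C6, which holds the cyanomethyl group and is double-bonded to the second methylene end, C1. The product `C[N:3]1[CH:2]=[C:6](CC#N)[CH2:1][CH2:5]1` is a five-membered ring. Read atom by atom, the drawings say that C5-C1 forms, N3-C5 drops to a single bond, C6-C1 drops to a single bond, and C2-C6 rises to a double bond. Two questions are open. How much have the bonds along the chain changed by the saddle point? Do the two methylene ends, which must bond to each other, change in charge on the way there?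

By bond order is meant the Wiberg bond order in the IAO basis, by charge the IAO charge, at B3LYP-D3(BJ)/def2-SVP. The optimised saddle point has C5-C1 at 2.47 Å at the transition state and C5-C1 with a bond order of 0.44. The product has C5-C1 at 1.54 Å at the product end of the path. In terms of bond order, C5-C1 has covered 32% of the way to its product bond order at the transition state. Along the chain, the same structure has C2-C6 with a bond order of 1.47, N3-C5 with a bond order of 1.31 and C6-C1 with a bond order of 1.43.

Now the two methylene ends. The calculation assigns a charge of -0.32 e on C5 at the reactant end of the path and a charge of -0.25 e on C5 at the transition state. For the other end it assigns a charge of -0.37 e on C1 at the reactant end of the path and a charge of -0.35 e on C1 at the transition state.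

Where, then, does the saddle point lie between the two ends of the path? According to the calculation, this is an early transition state, and the path runs in one stage.

How high is the climb? Barriers are counted from the reactant at its lowest located minimum; unless something else is named they are given in electronic energy, in the gas phase, at ωB97X-D/def2-TZVP//B3LYP-D3(BJ)/def2-SVP. In the calculation, the barrier in electronic energy above the reactant at its lowest located minimum in the gas phase, always with the saddle point and the minima on both sides as optimised at B3LYP-D3(BJ)/def2-SVP, comes to 11.5 kcal/mol at B3LYP-D3(BJ)/def2-SVP, 12.5 kcal/mol at B3LYP-D3(BJ)/def2-TZVP, 12.5 kcal/mol at M06-2X/def2-TZVP, 11.4 kcal/mol at ωB97X-D/6-311+G(d,p) and 12.1 kcal/mol at ωB97X-D/def2-TZVP. Does a continuum medium move this barrier? The calculation adds that going from the gas phase to the SMD (solvation model based on density) continuum model of acetonitrile at B3LYP-D3(BJ)/def2-SVP, in electronic energy, moves the barrier, counted from the reactant at its lowest located minimum, by 0.6 kcal/mol, which counts as about the same. Where does the step end? The ring closure comes out with a reaction energy of -43.6 kcal/mol in electronic energy between the separate, relaxed molecules of the two sides at ωB97X-D/def2-TZVP//B3LYP-D3(BJ)/def2-SVP in the gas phase.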